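`C1(Cl)[C@](O)(c2ccccc2)[N:6]([CH:2]2[CH2:1][CH2:4][CH2:7][CH2:5][CH2:3]2)C(=O)C=1`

The part that moves is the saturated carbon ring C2-C1-C4-C7-C5-C3, closed by the C3-C2 bond, and it hangs from a lactam through the N6-C2 bond: `C1(Cl)[C@](O)(c2ccccc2)[N:6]([CH:2]2[CH2:1][CH2:4][CH2:7][CH2:5][CH2:3]2)C(=O)C=1`. Every ring member apart from C2 is a methylene carbon, while C2 carries hydrogen and N6. The motion is a cyclohexane ring leaving its chair. Every bond of the drawing survives the motion, and start and end are drawn alike. OrbMol v2 (a neural network potential) yielded the energies and geometries. On the far side of N6 stand a carbonyl group and a quaternary carbon bearing hydroxyl and phenyl, and the lactam ring also holds a chlorine on its alkene carbon. In the chair, N6 on C2 is equatorial. A chair stands at the start and a twist-boat at the end.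

The forecaster treated the ring as a parent cyclohexane, reasoning that its carbons carried only hydrogens apart from the substituent at C2. Leaving the chair, the forecaster argued, meant forcing a stretch of the ring towards eclipsing, with the ring carbons pressed towards a common plane at the transition state, and the barrier of the plain ring was taken as the baseline. In the chair, the forecaster pictured the hydrogen on C2 lying in the lactam plane, tucked towards the carbonyl or the quaternary centre, with C1 and C3 pressing against the phenyl and the carbonyl oxygen, an arrangement comfortable yet carrying some strain. In the twist-boat, C2 was thought to offer a roughly isoclinal position that changed those contacts only mildly and kept the substituent clear of flagpole-like interactions, letting some of that strain ease. The end was therefore placed a little under its value in the parent ring. At the transition state the relief seemed smaller, as torsions around C2 were judged to stiffen when the bulky group had to swing, and the barrier was held near the parent figure. Weak contacts between ring hydrogens and the phenyl or carbonyl were set aside as minor.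

Now for the calculation, which follows the ring from minimum to minimum across a saddle point. Values are gas-phase electronic energy, measured from the first minimum. The climb out of the chair meets a barrier of 11.4 kcal/mol. The path was followed from one starting conformer. The second minimum sits 5.9 kcal/mol above the first. The profile also gives 5.5 kcal/mol for the reverse step. The total pucker of the ring reads 0.60 Å at the transition state, against 0.58 Å in the chair and 0.80 Å in the twist-boat. Throughout, the lactam stays attached at C2 and its hydroxyl and phenyl groups keep their places on the quaternary carbon. The potential was built to copy ωB97M-V/def2-TZVPD. Set against the forecast, the guess for the barrier, 10.5 kcal/mol, turned out 0.9 kcal/mol too low. The guess for the end minus the start, 5.4 kcal/mol, came out 0.5 kcal/mol too low. Both verdicts concern the stretch of path that joins the chair to the twist-boat. This is the first leg of a ring inversion; the way on to the other chair was not computed.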